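In the imine `C/[N:7]=[CH:5]/C(OC)OC`, a methyl group sits on N7, and C5 carries a carbon bearing two methoxy groups. The partner is methanol, `[CH3:8][OH:3]`, with O3 on C8. The whole step as drawn is `[CH3:8][OH:3].COC(OC)/[CH:5]=[N:7]/C>>[CH2:8]=[O:3].COC(OC)[CH2:5][NH:7]C`. As drawn, from left to right, this step is an uncatalysed transfer of two hydrogens from an alcohol to an imine. In the imine, C5 and N7 are joined by a double bond, C5 bears one hydrogen of its own, and N7 bears none. In methanol, O3 carries H3, and C8 carries three hydrogens, among them H8. H8 leaves C8 for C5: H8-C8 breaks and H8-C5 forms. H3 leaves O3 for N7: O3-H3 breaks and H3-N7 forms. C8-O3 rises to a double bond, and C5-N7 drops to a single bond. What is new on the right is formaldehyde, `C=O`, and the secondary amine `C[NH:7][CH2:5]C(OC)OC`, whose C5 now bears two hydrogens and whose N7 now bears one hydrogen beside its methyl group. Barriers from the separated molecules, in electronic energy, in the gas phase, on geometries optimised at B3LYP-D3(BJ)/def2-SVP. This step's barrier is 19.7 kcal/mol at B3LYP-D3(BJ)/def2-SVP and 25.8 kcal/mol at B3LYP-D3(BJ)/def2-TZVP: it moves by +6.1 kcal/mol. For that change the class's median is +5.8 kcal/mol over 92 steps computed alike; eight of ten lie between +5.0 kcal/mol and +6.7 kcal/mol; this step lies inside that span. In eight of ten or more of these steps the class's median, added to the barrier at B3LYP-D3(BJ)/def2-SVP, gave the barrier at B3LYP-D3(BJ)/def2-TZVP to within 0.9 kcal/mol: on a next step of the class computed alike allow for that much. If nothing is added, this step's barrier at B3LYP-D3(BJ)/def2-SVP is 6.1 kcal/mol off the one at B3LYP-D3(BJ)/def2-TZVP; adding the median gives 25.5 kcal/mol and leaves 0.3 kcal/mol: within the allowance. This step belongs to the 92 steps counted.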